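`N#CC[CH2:3][C:8](=O)[CH:2]=[N+:5]=[N-:1]>>N#CC[CH2:3][CH:2]=[C:8]=O.[N:5]#[N:1]`

`O=[C:8]([CH:2]=[N+:5]=[N-:1])[CH2:3]C1OCCO1>>[N:1]#[N:5].O=[C:8]=[CH:2][CH2:3]C1OCCO1`

Read from left to right, both reactions drawn here are of one class: each is a Wolff rearrangement.

The single change between the two structures is the group on C3: a cyanomethyl group in the cyanomethyl member, a 1,3-dioxolan-2-yl group in the 1,3-dioxolan-2-yl member. Each reactant is a diazo ketone. Its carbonyl carbon C8 is joined on one side to C3, a methylene carbon, and on the other to C2, a carbon with one hydrogen that carries the diazo unit, with N5 bonded to C2 and N1 at the end of the chain. In both members, two bonds break and one forms: C2-N5 breaks, C3-C8 breaks, and a new bond C3-C2 forms. C8-C2 rises to a double bond, and N5-N1 to a triple bond. The cyanomethyl group is a methylene carbon carrying a cyano group. The 1,3-dioxolan-2-yl group is a ring of five atoms, two of them oxygen, joined through the carbon between the two oxygens. Either group stands directly on C3, the atom that is bonded to C8 in the reactant and to C2 in the product. The products of each member are dinitrogen, made of N5 and N1, and a ketene in which C2 carries C3 and is doubly bonded to C8, which is doubly bonded to oxygen.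

The geometries come from B3LYP-D3(BJ)/def2-SVP for both levels; at 1.0 kcal/mol or less a gap counts as too close to call; all barriers here are electronic energies in the gas phase; for either member a barrier is the height above the reactant at its lowest located minimum. At B3LYP-D3(BJ)/def2-SVP the calculation gives 44.8 kcal/mol for the cyanomethyl member and 44.4 kcal/mol for the 1,3-dioxolan-2-yl member: the two lie 0.4 kcal/mol apart, too close to call. At B3LYP-D3(BJ)/def2-TZVP the barrier is 39.1 kcal/mol for the cyanomethyl member and 38.0 kcal/mol for the 1,3-dioxolan-2-yl member; between the two lies a gap of 1.1 kcal/mol, the 1,3-dioxolan-2-yl member being the lower. The change from B3LYP-D3(BJ)/def2-SVP to B3LYP-D3(BJ)/def2-TZVP moves the cyanomethyl member's barrier by -5.7 kcal/mol and the 1,3-dioxolan-2-yl member's by -6.4 kcal/mol; the gap, the 1,3-dioxolan-2-yl member's barrier less the cyanomethyl member's, goes from -0.4 kcal/mol to -1.1 kcal/mol: a move of 0.7 kcal/mol. Over 135 counted pairs, made of 108 reactions of this class, the same change of level moves a barrier by 5.9 kcal/mol in the median and a pair's gap by 0.6 kcal/mol, sizes without sign; eight of ten gaps move by 1.1 kcal/mol or less; of the 64 pairs whose gap is called at B3LYP-D3(BJ)/def2-SVP, the order is kept at B3LYP-D3(BJ)/def2-TZVP by 52, turned round by none and too close to call for 12; the count holds this pair too. Should a further pair of this class come up, what the gap is at B3LYP-D3(BJ)/def2-SVP serves as the estimate at B3LYP-D3(BJ)/def2-TZVP, and 1.1 kcal/mol is what eight of ten keep within; against a gap's 0.6 kcal/mol, a barrier's own median move is 5.9 kcal/mol: twice as much or more; the 1.1 kcal/mol comes from the spread of the gaps' moves and holds nothing of the error of either level. Worked on this pair: a move of 0.7 kcal/mol, within the 1.1 kcal/mol that eight of ten keep; at B3LYP-D3(BJ)/def2-SVP the two are too close to call; at B3LYP-D3(BJ)/def2-TZVP the 1,3-dioxolan-2-yl member has the lower barrier.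

How often such an estimate holds was counted on some computed cases of the class; for further cases it may hold less often.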